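In `COC[C:5]1=[CH:7][CH2:1][N:3]=[N:8][C@@H:2]1c1ccccc1>>COC/[C:5]([CH:7]=[CH2:1])=[CH:2]/c1ccccc1.[N:3]#[N:8]` the bonds to break are C1-N3 and C2-N8, and no bond forms between atoms that are apart in the drawing. Note to self on the reactant: it is a six-membered ring with two neighbouring nitrogen atoms joined by a double bond, plus one carbon-carbon double bond on the far side of the ring. Now the atoms. C1 is a ring methylene with two hydrogens, sitting between N3 and C7. C2 is the other carbon bonded to nitrogen, sitting between N8 and C5; it carries a hydrogen and a phenyl group and is the one stereogenic centre in the ring. C5 carries the methoxymethyl group, and C7 carries a single hydrogen. When C1-N3 and C2-N8 break, the ring opens and the two nitrogen atoms leave as dinitrogen, where N8-N3 rises to a triple bond. On the carbon side, C7-C5 drops to a single bond and C1-C7 rises to a double bond, which leaves C1 as the methylene end of an open diene. C5-C2 rises to a double bond, drawn in the (E) form, and C2 is a stereocentre no more.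

We have computed 42 reactions of this reaction's class ourselves and counted them into a card (a summary in numbers, counted over reactions of one class); as drawn, each of them is a retro-Diels-Alder loss of dinitrogen from a 3,6-dihydropyridazine to a diene; without exception they start from a 3,6-dihydropyridazine with groups beside nitrogen and on the double bond; the card takes, of each reaction, the path that forms the new stereogenic double bond in the (E) form. The level is ωB97M-V/def2-TZVP//B3LYP-D3(BJ)/def2-SVP in the gas phase, the energies are electronic, and a barrier counts from the minimum at the reactant end of the path. The barriers on the card centre on a median of 12.5 kcal/mol and, for eight of ten, stay between 9.9 kcal/mol and 16.7 kcal/mol. The card checks itself: one member is left out and estimated by the median of the rest, and so each in turn; the mean miss is 2.3 kcal/mol, and for 45% of the members the estimate comes within two kcal/mol. Estimated from the other members alone, this reaction's barrier is 12.3 kcal/mol. The barrier that the calculation finds for this reaction is 13.3 kcal/mol. Held against the range that eight in ten of the card's barriers fill, this barrier lies inside it. The estimate stands 1.0 kcal/mol too low, which is smaller than the 2.3 kcal/mol that the card errs by on the mean. Of the two breaking bonds the card counts, in each reaction, the shorter and the longer; at the saddle point, the card has the shorter breaking bond (C1-N3 here) between 1.66 Å and 1.85 Å in eight of ten reactions and estimates 1.77 Å; calculated: 1.74 Å; the card has the longer breaking bond (C2-N8 here) between 1.85 Å and 1.96 Å in eight of ten reactions and estimates 1.89 Å; calculated: 1.96 Å.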